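`OC[C@H]1C[C@H:7]1[OH:1]`

Student: How high is the barrier for losing dihydrogen from this cyclopropanol, and how does the number depend on the level at which it is evaluated?

Tutor: Start with the bonds. C7-H7 breaks and O1-H1 breaks, and the two hydrogen atoms set free join as the H7-H1 bond forms. C7-O1, drawn single in the reactant, rises to a double bond. The whole step is `OC[C@H]1C[C@H:7]1[OH:1]>>[H][H].OC[C@H]1C[C:7]1=[O:1]`. The reactant `OC[C@H]1C[C@H]1O` carries a hydroxyl group on one carbon of a three-membered ring and a hydroxymethyl group on the neighbouring ring carbon. That side chain and the three-membered ring are drawn unchanged in the ketone `O=C1C[C@@H]1CO`, which leaves beside `[H][H]`.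

Now look at which atoms take part. H7 sits on C7, C7 is bonded to O1, and O1 holds H1, so the hydrogen atoms that must meet are the ends of a chain of four atoms. At the saddle point the reacting atoms H7, C7, O1 and H1 form a ring of four atoms.

What does it cost to reach that arrangement, and where does the product side lie? For that we need a convention: unless something else is named, an energy here is an electronic energy at B3LYP-D3(BJ)/def2-SVP in the gas phase, and a barrier is counted from the minimum at the reactant end of the path. The saddle point and both minima were optimised at that level, and every other level named below is a single point on those structures. For the climb to the saddle point the calculation gives a barrier in electronic energy above the minimum at the reactant end of the path at B3LYP-D3(BJ)/def2-SVP in the gas phase that comes to 93.3 kcal/mol. The far end of the path is reached with a reaction energy of 34.8 kcal/mol in electronic energy between the minima at the two ends of the path at B3LYP-D3(BJ)/def2-SVP in the gas phase.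

How does the barrier come out at the other levels? Take the closest relative by name to begin with, then the two levels with the other basis set. With the saddle point and the minima on both sides kept as optimised at B3LYP-D3(BJ)/def2-SVP, the barrier in electronic energy above the minimum at the reactant end of the path in the gas phase comes to 93.3 kcal/mol at B3LYP-D3(BJ)/def2-SVP, 93.7 kcal/mol at B3LYP/def2-SVP, 97.7 kcal/mol at M06-2X/def2-TZVP and 95.8 kcal/mol at ωB97M-V/def2-TZVP.

What is each shift against the geometry's own level? For the nearest relative, in electronic energy in the gas phase, the change from B3LYP-D3(BJ)/def2-SVP to B3LYP/def2-SVP//B3LYP-D3(BJ)/def2-SVP moves the barrier, counted from the minimum at the reactant end of the path, by 0.4 kcal/mol, which counts as about the same. Turning to the next name in the series, in electronic energy in the gas phase, the change from B3LYP-D3(BJ)/def2-SVP to M06-2X/def2-TZVP//B3LYP-D3(BJ)/def2-SVP raises the barrier, counted from the minimum at the reactant end of the path, by 4.4 kcal/mol. For the remaining level, in electronic energy in the gas phase, the change from B3LYP-D3(BJ)/def2-SVP to ωB97M-V/def2-TZVP//B3LYP-D3(BJ)/def2-SVP raises the barrier, counted from the minimum at the reactant end of the path, by 2.5 kcal/mol.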